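`[CH2:3]=[N+:6]=[N-:9].N#Cc1cccc([C:5]#[CH:1])c1>>N#Cc1cccc([C:5]2=[CH:1][CH2:3][N:6]=[N:9]2)c1`

`[CH2:3]=[N+:6]=[N-:9].c1coc([C:5]#[CH:1])n1>>c1coc([C:5]2=[CH:1][CH2:3][N:6]=[N:9]2)n1`

Read from left to right, both reactions drawn here are of one class: each is a 1,3-dipolar cycloaddition of a diazo compound to an alkyne.

In both the 3-cyanophenyl member and the oxazol-2-yl member, the diazo partner is diazomethane, a chain of three atoms: the methylene carbon C3, the central nitrogen N6 and the end nitrogen N9. The other partner is a terminal alkyne in each case, with the hydrogen-bearing carbon C1 triple-bonded to C5. Two bonds form in the one drawn step: C3-C1 forms and N9-C5 forms. No bond breaks outright as drawn. C3-N6 drops to a single bond, and C1-C5 drops from a triple to a double bond. The one change between the members is the group on C5, an atom that gains a bond in the reaction. In the 3-cyanophenyl member that group is a benzene ring joined to C5, with a cyano group at the meta position. In the oxazol-2-yl member it is a five-membered ring holding one oxygen and one nitrogen, joined to C5 through the carbon between those two atoms. Each product is a five-membered ring of C5, C1, C3, N6 and N9, with C3 as its methylene carbon and the group still on C5.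

Which barrier is the lower is said only for gaps over 1.0 kcal/mol; both media use one set of geometries, optimised in the gas phase; either member's barrier starts from the separated molecules; the numbers compared are electronic energies at B3LYP-D3(BJ)/def2-SVP.

In the gas phase the barrier is 11.5 kcal/mol for the 3-cyanophenyl member and 10.7 kcal/mol for the oxazol-2-yl member, a gap of 0.8 kcal/mol: too close to call.

In a conductor-like polarizable continuum model of toluene one finds a barrier of 11.6 kcal/mol for the 3-cyanophenyl member and of 10.4 kcal/mol for the oxazol-2-yl member; the oxazol-2-yl member's is the lower by 1.2 kcal/mol.

With the change of medium the 3-cyanophenyl member's barrier moves by +0.1 kcal/mol and the oxazol-2-yl member's by -0.3 kcal/mol; the oxazol-2-yl member's barrier less the 3-cyanophenyl member's makes a gap of -0.8 kcal/mol before the change and of -1.2 kcal/mol after, a move of 0.4 kcal/mol.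

Taking the counted pairs of the class together, 326 pairs of 312 reactions, a gap moves by 0.3 kcal/mol in the median where a barrier moves by 0.9 kcal/mol (sizes alone), and by 0.7 kcal/mol or less in eight pairs of ten; 225 of the pairs have a gap that is called in the gas phase: in the conductor-like model of toluene the order is kept in 211 of these, turned round in none and too close to call in 14; the count takes in this pair too.

With a further pair of the class in view, what the gap is in the gas phase serves as the estimate in the conductor-like model of toluene, and eight of ten stay within 0.7 kcal/mol of that; against a gap's 0.3 kcal/mol, a barrier's own median move is 0.9 kcal/mol: twice as much or more; how true the continuum model is lies outside these numbers.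

This pair's own move of the gap, 0.4 kcal/mol, lies within the 0.7 kcal/mol that covers eight cases of ten; too close to call in the gas phase, the pair's order is called in the conductor-like model of toluene: the oxazol-2-yl member has the lower barrier.

How often such an estimate holds was counted on some computed cases of the class; for further cases it may hold less often.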